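The forecaster thought this step would carry a cost: `COc1c(/C=N/[c:9]2[c:8]([O:3][CH2:5][CH:12]=[CH2:6])[cH:2][c:10](S(=O)(O)=O)[c:1]3ccccc23)cccc1>>c1cc(c(cc1)/C=N/[C:9]1=c2[c:1](cccc2)=[C:10]([C@@H:2]([CH2:6][CH:12]=[CH2:5])[C:8]1=[O:3])S(O)(=O)=O)OC`. I read the drawing for myself. In the reactant, O3 joins C8 to the allyl group through C5. The allyl group ends in C6, and C12 is its central carbon. C9, next to C8, bears the imine nitrogen. C2, on the other side of C8, bears a hydrogen. C10, next to C2, bears the sulfonic acid group. Two bonds change as drawn. C6-C2 forms. C5-O3 breaks. In the product, O3 is a carbonyl oxygen on C8, and C2 holds the allyl group through C6. What happens here is a Claisen rearrangement of an allyl aryl ether.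

Now the forecast. The forecaster judged the shift toward C2 to be the unfavourable direction. The forecaster argued that the product would disturb both rings. It expected the step to be clearly uphill. It reasoned that the transition state would carry more of this cost than in a simple phenyl ether. The forecaster thought the sulfonic acid group would withdraw electrons and help little. It expected the imine on C9 to offer slight conjugation and to stay out of direct play. The forecaster concluded that the barrier would exceed that of the phenyl case.

The geometry comes next. The forecaster pictured a somewhat dissociative transition state with both partial bonds long. It reasoned that the uphill step would push the transition state later. C6-C2 should then be somewhat shorter than in the phenyl case, and C5-O3 should be well stretched.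

I turn to the calculation. Barriers start from the minimum at the start of the path, in gas-phase electronic energy, unless said otherwise. Structures and energies were computed with a neural network potential named OrbMol v2.

Height, then. This step has a barrier of 42.4 kcal/mol. The blind guess of 41.0 kcal/mol for the barrier came out 1.4 kcal/mol too low. Next comes a reaction energy of 22.4 kcal/mol, between the minima at either end. A single starting conformer stands behind the barrier.

I commit to the bonds, one at a time. The carbon-oxygen bond is my next question. I find C5-O3 of length 1.44 Å at the reactant end of the path. Then comes C5-O3 at 2.14 Å at the saddle point. The forecast of 2.30 Å for C5-O3 came out 0.16 Å too long.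

I want the other bonds as well. The bond orders are Wiberg's, computed with GFN2-xTB. I read a C5-O3 bond order of 0.27 in the transition state. The allyl group shows a C12-C5 bond order of 1.53 and a C6-C12 bond order of 1.41. Around C8 I note an O3-C8 bond order of 1.46 and a C8-C9 bond order of 1.15. The ring carries a C8-C2 bond order of 1.14, a C2-C10 bond order of 1.29 and a C10-C1 bond order of 1.39.

One bond remains, the carbon-carbon bond that forms. I read a C6-C2 bond order of 0.38. The product has C6-C2 at 1.56 Å in the path's last minimum. Next comes C6-C2 at 2.10 Å at the saddle. The guess of 2.22 Å for C6-C2 ended up 0.12 Å too long. The potential was built to copy ωB97M-V with def2-TZVPD. To agree with DFT on like steps, the energy of the saddle point was lowered by three tenths of a kcal/mol.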